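`CN(C)[N:1]([CH3:9])[CH3:4].[O:2]=[CH2:5]`

Take the first partner and look at N1. This nitrogen carries three groups: a dimethylamino group and two methyl groups, C4 and C9. H4 is one of the three hydrogens on C4. The second partner is formaldehyde, with O2 double-bonded to C5 and two hydrogens on C5. Here is the reaction as drawn, with labels on the reacting atoms: `CN(C)[N:1]([CH3:9])[CH3:4].[O:2]=[CH2:5]>>CN(C)[N:1]=[CH2:4].[CH3:5][O:2][CH3:9]`.

What can you read off it? Two bonds form, C5-H4 and C9-O2. Two bonds break, H4-C4 and C9-N1. C4-N1 rises to a double bond and C5-O2 drops to a single bond. So H4 passes from C4 to C5, and the methyl group C9 passes from N1 to O2. The reacting atoms form a ring of six atoms at the transition state.

How might you reason from here with no calculation at hand? The forecaster argued that the lone pair on N1 would push electron density into H4-C4. It reasoned that H4 would leave as a hydride and that C5 would accept it willingly. It expected H4-C4 and C5-H4 to move in concert, one lengthening as the other shortened. The forecaster thought the transfer of C9 would be the much harder part. It reasoned that the two parts would differ so much in ease that the path should run in two stages through a single saddle point. The hydride would move first, and C9 would cross from N1 to O2 only then. The transition state was expected to come late, since the shift of C9 would need the hydride transfer to be well on its way. The forecaster expected the combined cost to exceed that of an ordinary hydride shift, and it guessed a figure for the barrier.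

Now follow the path itself, and fix two conventions as you set out. Barriers are counted from the complex of the two partners; unless something else is named they are given in electronic energy, in the gas phase, at B3LYP-D3(BJ)/def2-SVP. The bond orders are of Wiberg's kind, in the IAO basis and the charges are IAO charges.

Keep your eye on the two atoms that move, and read the bonds on either side of each. At 49% of the stretch of the path in which the bonds change the electronic energy at B3LYP-D3(BJ)/def2-SVP in the gas phase is 47.3 kcal/mol above the complex of the two partners, with C5-H4 at 1.16 Å (bond order 0.86), C9-O2 at 2.39 Å (0.02), H4-C4 at 2.29 Å (0.08), C9-N1 at 1.50 Å (0.94).

Do the bonds change together, or one after the other? Start with the pair around H4. H4-C4 reaches half of its change at 12% of the stretch of the path in which the bonds change, and C5-H4 reaches half of its change at 13% of that stretch. For this pair, the blind forecast that the two bonds would change together along the path holds: along the path H4-C4 and C5-H4 change together.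

Now set the pair around C9 against that pair. Along the path C9-N1 lags behind H4-C4, and along the path C5-H4 changes before C9-O2.

Where does the transition state lie? The transition state comes at 77% of the stretch of the path in which the bonds change. Its position is the next matter: the blind forecast that the transition state would be late holds: judged by how far the bond changes have come, the transition state is late. What about the bonds at this saddle point, compared with one another? H4-C4 and C5-H4 are about equally far along at the transition state. At the transition state, C9-O2 is less advanced than C5-H4.

Now read the lengths and bond orders there for yourself, and hold them against the ones you saw on the climb. At 77% of the stretch of the path in which the bonds change the electronic energy at B3LYP-D3(BJ)/def2-SVP in the gas phase is 76.8 kcal/mol above the complex of the two partners, with C5-H4 at 1.13 Å (bond order 0.90), C9-O2 at 2.10 Å (0.40), H4-C4 at 2.43 Å (0.03), C9-N1 at 1.99 Å (0.46). Note that the point at 77% of that stretch is not the path's end: its energy stands 83.1 kcal/mol above the minimum at the product end of the path. The step has a reaction energy in electronic energy between the minima at the two ends of the path at B3LYP-D3(BJ)/def2-SVP in the gas phase that comes to -6.3 kcal/mol.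

How high is the whole climb? The calculation finds a barrier in electronic energy above the complex of the two partners at B3LYP-D3(BJ)/def2-SVP in the gas phase that comes to 76.8 kcal/mol. Next to that stands a barrier in electronic energy above the complex of the two partners at ωB97M-V/def2-TZVP//B3LYP-D3(BJ)/def2-SVP in the gas phase that comes to 84.1 kcal/mol. The blind forecast of 55.0 kcal/mol for the barrier in electronic energy above the complex of the two partners at B3LYP-D3(BJ)/def2-SVP in the gas phase was 21.8 kcal/mol too low.

You have the sequence, the position and the height. What remains is the shape of the path. The blind forecast that the path would run in two stages holds: the path runs in two stages through a single transition state, with no minimum between them.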